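We begin with the ring of five atoms at the saddle point, the ring in which the bonds change, and we write the step that holds it on the board: `COC(=O)[C:8](S(C)(=O)=O)=[N+:7]=[N-:2].c1cc([C:4]#[CH:9])ccn1>>COC(=O)[C@@:8]1(S(C)(=O)=O)[N:7]=[N:2][C:4](c2ccncc2)=[CH:9]1`. On the left, C8 is the diazo carbon. It carries the ester group and the methanesulfonyl group, and it is bonded to N7, which is bonded to the end nitrogen N2. Beside it stands the alkyne, with C4 on the pyridine ring and C9 carrying the hydrogen. In the product, C8-C9 and N2-C4 are new bonds. C8-N7 drops to a single bond, and C9-C4 drops from a triple to a double bond. The step drawn here, read from left to right, is a 1,3-dipolar cycloaddition of a diazo compound to an alkyne.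

We take the saddle point and the minima on both sides as optimised at B3LYP-D3(BJ)/def2-SVP, and every other level on our board is a single point on those geometries. Three questions stand open. How high is the barrier at each level? What reaction energy does each level give? And how far, and in which direction, does each barrier lie from the one at the geometry's own level?

The level is B3LYP-D3(BJ)/def2-SVP in the gas phase and the energies are given in electronic energy, unless something else is named; a barrier is counted from the separated molecules. For this step the calculation gives a barrier of 15.1 kcal/mol in electronic energy above the separated molecules at B3LYP-D3(BJ)/def2-SVP in the gas phase. We now go through the single points by name, one after another. Our list opens with a barrier of 23.1 kcal/mol in electronic energy above the separated molecules at B3LYP/6-31G(d)//B3LYP-D3(BJ)/def2-SVP in the gas phase. Beside that entry we write a barrier of 14.2 kcal/mol in electronic energy above the separated molecules at B3LYP-D3(BJ)/6-31G(d)//B3LYP-D3(BJ)/def2-SVP in the gas phase. Next on the board comes a barrier of 19.6 kcal/mol in electronic energy above the separated molecules at B3LYP-D3(BJ)/def2-TZVP//B3LYP-D3(BJ)/def2-SVP in the gas phase. The following level brings a barrier of 18.6 kcal/mol in electronic energy above the separated molecules at PBE0-D3(BJ)/def2-TZVP//B3LYP-D3(BJ)/def2-SVP in the gas phase. The remaining level brings a barrier of 20.3 kcal/mol in electronic energy above the separated molecules at M06-2X/6-311+G(d,p)//B3LYP-D3(BJ)/def2-SVP in the gas phase.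

Now the reaction energies, starting again at the geometry's own level, where the step has a -51.7 kcal/mol reaction energy in electronic energy between the separate, relaxed molecules of the two sides at B3LYP-D3(BJ)/def2-SVP in the gas phase. The opening single point gives a -43.6 kcal/mol reaction energy in electronic energy between the separate, relaxed molecules of the two sides at B3LYP/6-31G(d)//B3LYP-D3(BJ)/def2-SVP in the gas phase. The second entry gives a -52.5 kcal/mol reaction energy in electronic energy between the separate, relaxed molecules of the two sides at B3LYP-D3(BJ)/6-31G(d)//B3LYP-D3(BJ)/def2-SVP in the gas phase. We write down next a -41.8 kcal/mol reaction energy in electronic energy between the separate, relaxed molecules of the two sides at B3LYP-D3(BJ)/def2-TZVP//B3LYP-D3(BJ)/def2-SVP in the gas phase. The entry beneath it has a -51.2 kcal/mol reaction energy in electronic energy between the separate, relaxed molecules of the two sides at PBE0-D3(BJ)/def2-TZVP//B3LYP-D3(BJ)/def2-SVP in the gas phase. Our list closes with a -48.1 kcal/mol reaction energy in electronic energy between the separate, relaxed molecules of the two sides at M06-2X/6-311+G(d,p)//B3LYP-D3(BJ)/def2-SVP in the gas phase.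

Now we set each single point against the geometry's own level, taking the barriers in the same order. For the opening entry, in electronic energy in the gas phase, the change from B3LYP-D3(BJ)/def2-SVP to B3LYP/6-31G(d)//B3LYP-D3(BJ)/def2-SVP raises the barrier, counted from the separated molecules, by 8.0 kcal/mol. For the second entry, in electronic energy in the gas phase, the change from B3LYP-D3(BJ)/def2-SVP to B3LYP-D3(BJ)/6-31G(d)//B3LYP-D3(BJ)/def2-SVP moves the barrier, counted from the separated molecules, by 0.9 kcal/mol, which counts as about the same. Going on down the board, in electronic energy in the gas phase, the change from B3LYP-D3(BJ)/def2-SVP to B3LYP-D3(BJ)/def2-TZVP//B3LYP-D3(BJ)/def2-SVP raises the barrier, counted from the separated molecules, by 4.6 kcal/mol. For the entry beneath it, in electronic energy in the gas phase, the change from B3LYP-D3(BJ)/def2-SVP to PBE0-D3(BJ)/def2-TZVP//B3LYP-D3(BJ)/def2-SVP raises the barrier, counted from the separated molecules, by 3.6 kcal/mol. And for the remaining entry, in electronic energy in the gas phase, the change from B3LYP-D3(BJ)/def2-SVP to M06-2X/6-311+G(d,p)//B3LYP-D3(BJ)/def2-SVP raises the barrier, counted from the separated molecules, by 5.2 kcal/mol.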